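Which bonds have to be made and broken, and between which labelled atoms, in the step `FC(F)(F)[C:4]#[N+:1][S-:3].CC[C:5]#[C:9]C(=O)OC>>CC[c:5]1[c:4](C(F)(F)F)[n:1][s:3][c:9]1C(=O)OC`? The step drawn here, read from left to right, is a 1,3-dipolar cycloaddition of a nitrile sulfide to an alkyne. Two bonds have to be made, C4-C5 and S3-C9, and no pair of atoms bonded on the left side is parted on the right. The left side holds two separate molecules. The nitrile sulfide `FC(F)(F)[C:4]#[N+:1][S-:3]` has an open chain of three reacting atoms, C4, N1 and S3, with a triple bond C4-N1, a formal positive charge on N1 and a formal negative charge on S3. Its carbon end, C4, carries a trifluoromethyl group. The alkyne `CC[C:5]#[C:9]C(=O)OC` is a methyl ester with the triple bond C5-C9; C5 carries an ethyl group and C9 carries the ester group. The right side holds one molecule, `CC[c:5]1[c:4](C(F)(F)F)[n:1][s:3][c:9]1C(=O)OC`, an isothiazole with a ring of five atoms, and no atom is split off on the way there. The new bond C4-C5 joins the carbon bearing the trifluoromethyl group to the carbon bearing the ethyl group. The new bond S3-C9 joins the sulfur end of the nitrile sulfide to the carbon bearing the ester group. On the right side, both pairs of atoms that share a triple bond on the left are joined by ring bonds. The formal charges on N1 and S3 are gone as well.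

The class is one in which two molecules become one; a reaction energy here is the product side's energy less the reactant side's, taken between the separate, relaxed molecules of the two sides; everything here is at B3LYP-D3(BJ)/def2-SVP in the gas phase, the geometries and harmonic frequencies too; free energies are for ideal gases at 298.15 K, each species at 1 atm. This step has an electronic reaction energy of -94.4 kcal/mol; in free energy it stands at -74.2 kcal/mol: a correction of +20.2 kcal/mol. Two molecules end as one, so free motion has turned into vibration: the entropy term alone comes to +17.4 kcal/mol; beside the entropy term stands +2.8 kcal/mol of zero-point energy and thermal enthalpy. For the 22,021 computed steps of whatever class in which two molecules become one, the largest with 28 non-hydrogen atoms, +18.1 kcal/mol is the median correction, and from +16.1 kcal/mol to +19.7 kcal/mol lie four in five; so a step of no known class is estimated by its electronic reaction energy plus 18.1 kcal/mol, with 2.0 kcal/mol as the margin. The margin is too narrow for some kinds of joining, though, whose correction is only about 15 kcal/mol. Among 396 counted steps of this class the median correction is +17.4 kcal/mol; +15.9 kcal/mol to +19.4 kcal/mol holds four in five; this step lies over that range. To estimate the reaction energy in free energy of a further step of this class, add 17.4 kcal/mol to its electronic reaction energy and allow 2.0 kcal/mol, that range's farthest reach from its median; a margin here is on the correction alone, not on the reaction energy's own accuracy. Worked on this step, the rule by the count of molecules gives -76.3 kcal/mol; computed: -74.2 kcal/mol; 2.1 kcal/mol apart, outside the count's margin of 2.0 kcal/mol. With the class's median instead, -94.4 kcal/mol plus 17.4 kcal/mol makes -77.0 kcal/mol, 2.8 kcal/mol away from the computed -74.2 kcal/mol, outside the class's margin of 2.0 kcal/mol; of the two the rule by the count of molecules lands nearer.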